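Chlorine sits right on one reacting carbon and a carbonyl group right next to another in this reaction: `Cl/[CH:8]=[CH:2]/[CH:3]=[CH2:9].O=C(C(F)(F)F)[CH:5]=[CH2:1]>>O=C(C(F)(F)F)[C@@H:5]1[CH2:9][CH:3]=[CH:2][C@@H:8](Cl)[CH2:1]1`. The step drawn here, read from left to right, is a Diels-Alder reaction. One molecule, `[CH2:9]=[CH:3]/[CH:2]=[CH:8]/Cl`, is a chlorobutadiene, a chain of four carbons with two double bonds, C8-C2 and C3-C9. Chlorine is the one substituent on that chain, and it stands on C8, one end of the diene. The other end, C9, is a plain methylene, and C2 and C3 in the middle bear hydrogen alone. The other molecule, `[CH2:1]=[CH:5]C(=O)C(F)(F)F`, is a vinyl ketone. Its double bond is C5-C1: C5 carries the carbonyl carbon, that carbonyl carbon carries a trifluoromethyl group, and C1 is a plain methylene. Neither the carbonyl group nor the trifluoromethyl group takes part in the bond changes. Two bonds form, C9-C5 and C8-C1, so the methylene end of the diene joins the carbon bearing the carbonyl group, and the chlorine-bearing end joins the methylene end of the alkene. C3-C2 rises to a double bond. C9-C3, C2-C8 and C5-C1 each drop to a single bond. At the saddle point the reacting atoms form a ring of six atoms, exo, with the diene s-cis. The product `O=C([C@@H:5]1[CH2:9][CH:3]=[CH:2][C@@H:8](Cl)[CH2:1]1)C(F)(F)F` has a new six-membered carbon ring with its one double bond at C3-C2; C8 now bears the chlorine and C5 the trifluoroacetyl group, with the methylene C1 between them, and both are drawn as stereocentres. The geometries come from B3LYP-D3(BJ)/def2-SVP; the barriers, electronic energies in the gas phase, count from the separated molecules. This step's barrier is 7.8 kcal/mol at B3LYP-D3(BJ)/def2-SVP and 12.1 kcal/mol at B3LYP-D3(BJ)/def2-TZVP: it moves by +4.3 kcal/mol. Among the 3,831 steps of its class computed alike the median move is +4.1 kcal/mol; between +3.3 kcal/mol and +5.1 kcal/mol lie eight of ten: this step lies inside that span. In eight of ten or more of these steps the class's median, added to the barrier at B3LYP-D3(BJ)/def2-SVP, gave the barrier at B3LYP-D3(BJ)/def2-TZVP to within 1.0 kcal/mol: on a next step of the class computed alike allow for that much. This step's own sum, 11.9 kcal/mol, misses its barrier at B3LYP-D3(BJ)/def2-TZVP by 0.2 kcal/mol: within the allowance.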